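`C/[CH:2]=[C:8](O)\[N:6]=[C:3](/N)O`

One bond has to be made: C3-C2 forms. The labelled reaction is `C/[CH:2]=[C:8](O)\[N:6]=[C:3](/N)O>>C[CH:2]1[C:3](N)(O)[N:6]=[C:8]1O`. No bond of the chain is cut as drawn; what shifts beside the new bond is the placing of the double bonds.

The reactant `C/[CH:2]=[C:8](O)\[N:6]=[C:3](/N)O` is an open chain. C2 carries a methyl group and is drawn with a double bond to C8. C8 bears a hydroxyl group and is joined by a single bond to N6. N6 is drawn with a double bond to C3, and C3 holds an amino group and a hydroxyl group.

In the product `C[CH:2]1[C:3](N)(O)[N:6]=[C:8]1O` the atoms C2, C8, N6 and C3 make up a ring of four atoms. C8-C2 drops to a single bond. C8-N6 rises to a double bond. C3-N6 drops to a single bond. C3 now has four single bonds, with both of its groups still attached.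

Three things are open. How long is C3-C2 at the two ends of the stretch in which the bonds change, and what is the energy there? Where on that stretch does the transition state lie? How high is the barrier?

Two conventions come in at this point. On the bonds, bond orders are Wiberg bond orders in the IAO basis. On the energies, what follows is electronic energy at B3LYP-D3(BJ)/def2-SVP in the gas phase wherever nothing else is named, with each barrier counted from the minimum at the reactant end of the path.

The place to look at the reactant end of the stretch is the gap between the two chain ends, C2 and C3. The calculation finds that 2% into the stretch of the path in which the bonds change, the electronic energy at B3LYP-D3(BJ)/def2-SVP in the gas phase stands at 35.0 kcal/mol above the minimum at the reactant end of the path; C3-C2 is 2.51 Å long (bond order 0.08).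

Do the four bonds change in separate stages, or as a single event? According to the calculation, along the path the bonds change in one stage.

How far along does the new bond reach the midpoint of its change? The calculation gives that C3-C2 reaches half of its change at 45% of the stretch of the path in which the bonds change.

Where does the top of the path lie on the same scale? In the calculation the transition state comes at 40% of that stretch, and judged by how far the bond changes have come, the transition state is central.

How high is that top? The calculation gives a barrier of 44.4 kcal/mol in electronic energy above the minimum at the reactant end of the path at B3LYP-D3(BJ)/def2-SVP in the gas phase. A second energy on the same geometries gives a barrier of 44.3 kcal/mol in electronic energy above the minimum at the reactant end of the path at ωB97M-V/def2-TZVP//B3LYP-D3(BJ)/def2-SVP in the gas phase.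

What remains is the product end of the stretch, where the ring of four atoms is the thing to look at, and again the distance between C2 and C3 together with the energy. The calculation finds that 97% into the stretch of the path in which the bonds change, the electronic energy at B3LYP-D3(BJ)/def2-SVP in the gas phase stands at 27.2 kcal/mol above the minimum at the reactant end of the path; C3-C2 is 1.67 Å long (bond order 0.85).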